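Which bonds have to be made and broken in `COC[C:3]#[N+:6][CH-:5][C:8](C)=[O:2]>>COC[c:3]1[n:6][cH:5][c:8](C)[o:2]1`?

The step drawn here, read from left to right, is a ring closure of a C-acyl nitrile ylide to an oxazole.

C3-O2 is the one bond that forms, and it joins the nitrile carbon to the carbonyl oxygen. No link between two atoms is lost outright in the drawing.

Which of the existing bonds are drawn differently on the two sides? With the ring written in localised double bonds, C8-O2, the carbonyl double bond of the reactant, drops to a single bond. C5-C8 rises to a double bond. C3-N6, a triple bond in the reactant, stands as a double bond in the ring.

What are the two molecules? The reactant `COC[C:3]#[N+:6][CH-:5][C:8](C)=[O:2]` is an open chain with a formal positive charge on N6 and a formal negative charge on C5. The product `COC[c:3]1[n:6][cH:5][c:8](C)[o:2]1` is a neutral oxazole, a ring of five atoms: O2, C3, N6, C5 and C8.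

What sits at the atoms of the ring? C3 carries a methoxymethyl group, C8 a methyl group, and C5 a hydrogen.

The level is B3LYP-D3(BJ)/def2-SVP in the gas phase, for geometries and harmonic frequencies too; the two reaction energies told here are taken between the reactant and the product, each at its lowest located minimum, as the product side's energy less the reactant side's; throughout this class one molecule becomes another; each species counts as an ideal gas at 1 atm, 298.15 K; what is called the entropy term is minus the temperature times the change of entropy: plus where entropy is lost, minus where it is gained. This step's reaction energy is -36.5 kcal/mol in electronic energy and -31.5 kcal/mol in free energy: a correction of +5.0 kcal/mol. Zero-point energy and thermal enthalpy give +1.6 kcal/mol of the correction, the entropy term +3.4 kcal/mol.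

Leaving the class aside and counting all 17,607 computed steps in which one molecule becomes another, none larger than 26 non-hydrogen atoms, the middle one of the corrections is +0.1 kcal/mol; four in five stay between -1.6 kcal/mol and +3.1 kcal/mol; where no class is known, the rule by the count of molecules adds nothing to the electronic reaction energy; keep a margin of 3.0 kcal/mol.

Within the class, over 54 counted steps, the correction has its median at +4.0 kcal/mol; +2.9 kcal/mol to +4.7 kcal/mol holds four of five; this step's own correction lies over that range. To estimate the reaction energy in free energy of a further step of this class, add 4.0 kcal/mol to its electronic reaction energy and allow a margin of 1.1 kcal/mol, that range's farthest reach from its median, which covers at least four in five of the counted steps; both margins are on the correction between the two kinds of energy, neither on the level's own error.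

Here the rule by the count of molecules leaves -36.5 kcal/mol as it stands, and the calculation gives -31.5 kcal/mol: a gap of 5.0 kcal/mol, outside that rule's margin of 3.0 kcal/mol. With the class known, -36.5 kcal/mol plus 4.0 kcal/mol comes to -32.5 kcal/mol, which leaves 1.0 kcal/mol to the computed -31.5 kcal/mol, inside the class's margin of 1.1 kcal/mol; on this step the class's rule is the closer of the two; a step beyond the end of the class's range that lies nearer the median can still lie inside the class's margin, which is that range's longer side. On the same geometries the more reliable ωB97M-V/def2-TZVP gives this step an electronic reaction energy of -44.8 kcal/mol.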